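Start with the groups at the reacting atoms in `Fc1ccc([N:8]=[N+:1]=[N-:4])cc1.C[C:9]#[C:3]C=O>>C[c:9]1[n:8](-c2ccc(F)cc2)[n:1][n:4][c:3]1C=O`. As drawn, from left to right, this step is a 1,3-dipolar cycloaddition of an azide to an alkyne. The azide is a chain of three nitrogens, with N8-N1 and N1-N4 both drawn as double bonds, a formal plus charge on N1 and a formal minus charge on N4. N8 carries a phenyl ring with fluorine para to the azide group, and N4 at the open end of the chain carries no substituent. The alkyne is a chain of four carbons. C9-C3 is the triple bond, C9 carries a methyl group, and C3 carries an aldehyde group. Each alkyne carbon has one substituent and no hydrogen. As drawn, the end of the azide with the ring pairs with the methyl end of the alkyne: N8 joins C9. The open end of the azide pairs with the aldehyde end: N4 joins C3. Two bonds form, N8-C9 and N4-C3, and they close a five-membered ring of three nitrogens and two carbons in the product. N8-N1, N1-N4 and C9-C3 now stand as ring bonds. In that ring N8 bears the fluorophenyl group, C9 the methyl group and C3 the aldehyde group. At the saddle point the reacting atoms form a ring of five atoms. B3LYP-D3(BJ)/def2-SVP, gas phase, for energies, geometries and harmonic frequencies alike; in this class two molecules meet at the saddle point, and both barriers count from the separated molecules. A barrier with zero-point energy is the electronic barrier plus the change in the energy that vibrations retain at absolute zero. With zero-point energy the barrier of this step reads 14.6 kcal/mol, in electronic energy 13.8 kcal/mol: they differ by the correction, +0.8 kcal/mol. The class is counted over 177 steps: their median correction is +0.7 kcal/mol, and four in five of them fall between +0.5 kcal/mol and +0.9 kcal/mol; the step told here lies inside that range. To estimate a further step of this class, add 0.7 kcal/mol to its electronic barrier and expect to be within 0.2 kcal/mol, as for at least four in five counted steps. Checked on this step itself: 14.5 kcal/mol from the rule, 14.6 kcal/mol from the calculation, a distance of 0.1 kcal/mol, inside the margin.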